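The forecaster reasoned at a first glance at `[C@@H]1(C(=O)Nc2ncc(-c3ccc([C:4]#[CH:6])cc3)s2)CN(C#N)CC1.[N-:7]=[N+:8]=[N:2]Cc1ccc(F)cc1>>C(#N)N1C[C@H](CC1)C(Nc1sc(cn1)-c1ccc(-[c:4]2[cH:6][n:2](Cc3ccc(F)cc3)[n:8][n:7]2)cc1)=O` that both new bonds should form in a single transition state. This is a cycloaddition of an azide to a terminal alkyne that gives the 1,4-triazole. The forecaster saw the structures, the changing bonds, the method and the questions, and no number.

In the substrate, C4 carries the aryl ring and C6 carries hydrogen. In the fluorobenzyl azide, N2 carries the fluorobenzyl group and N7 is the terminal nitrogen. Further from the alkyne stand the thiazole ring, an amide that links it to a pyrrolidine ring, and the cyano group on the pyrrolidine nitrogen.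

The forecaster judged that bending of the azide and the alkyne would be the main cost of the barrier. It reasoned that a very exothermic step should have an early to intermediate transition state. The forecaster expected the thiazole-linked ring to be a mild electronic perturbation. The remote cyano and amide groups should hardly matter. The benzyl group on N2 should have little electronic effect.

The forecaster expected the two forming bonds to differ at the transition state. It reasoned that an unhindered C6 could approach N2 closely, so C6-N2 should be the shorter forming bond. The forecaster expected C4-N7, at the substituted carbon, to be the longer one.

For the barrier, the forecaster reasoned that the parent reaction of simple azides and alkynes should serve as the reference. It argued that dispersion attraction between the large aromatic partners should lower that barrier in the gas phase. It thought that conjugation with the aryl group should lower it slightly too.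

The zero is the separate molecules, in gas-phase electronic energy. The coordinates and energies were taken from a neural network potential named OrbMol v2. The potential imitates ωB97M-V/def2-TZVPD. A small network trained on like steps at the potential's target DFT level corrected both geometries and energies. For the overall energy change, the calculation yields a -76.0 kcal/mol reaction energy, between the separated, relaxed molecules of the two sides. The climb to the transition state comes out as a barrier of 19.4 kcal/mol. The blind forecast of 17.0 kcal/mol for the barrier lay 2.4 kcal/mol too low. One initial conformer stands behind the barrier.

How far have the bonds changed at the transition state? GFN2-xTB yielded the Wiberg bond orders and the charges. The bonds of the alkyne and the azide show a C6-C4 bond order of 2.53 at the transition state, an N2-N8 bond order of 1.46 and an N8-N7 bond order of 2.10. The two forming bonds show a C6-N2 bond order of 0.27 and a C4-N7 bond order of 0.24.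

As for the lengths, the new bonds measure a C6-N2 distance of 1.35 Å at the product end and a C4-N7 distance of 1.36 Å at the product end of the path. Next comes a C6-N2 distance of 2.09 Å in the transition structure. The guess of 2.08 Å for C6-N2 lay 0.01 Å too short. For the bond at the aryl-bearing carbon, the optimised structure has C4-N7 at 2.21 Å at the saddle. The guess of 2.25 Å for C4-N7 turned out 0.04 Å too long.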